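`CO[C:8]1=[CH:9][C@@H:5](c2cccnc2)[C:4]1=O`

Bonds to account for: C4-C5 breaks, C4-C8 rises to a double bond, C9-C5 rises to a double bond, and C8-C9 drops to a single bond. That makes one bond lost and three changes of order between atoms that stay joined. Nothing links atoms that were apart in the reactant.

Reactant: `CO[C:8]1=[CH:9][C@@H:5](c2cccnc2)[C:4]1=O`. Its carbocycle has four members, all carbon. Going round it by label: C4 is the ketone carbon, joined to C8 and C5. C8 carries a methoxy group and is double-bonded to C9. C9 has one hydrogen and links on to C5. C5 has one hydrogen and a pyridine ring, and it is the one stereocentre as drawn. The pyridine ring is attached through the carbon meta to its nitrogen. So the two ring atoms that come apart carry different things: C4 has its carbonyl oxygen, C5 has the hydrogen and the pyridine ring.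

Product: `CO[C:8](/[CH:9]=[CH:5]/c1cccnc1)=[C:4]=O`. The carbocycle is gone, and the molecule is an open chain running from the carbonyl oxygen through C4, C8, C9 and C5 to the pyridine ring. C4 now stands in a cumulated unit, double-bonded to its oxygen on one side and to C8 on the other. The methoxy group stays on C8. C9 and C5 each keep their hydrogen. The pyridine ring stays on C5, at the other end of the chain, drawn trans to C8 across the alkene, and C5 is no longer a stereocentre. Inside the methoxy group and the pyridine ring, nothing changes.

This reaction's class has a card, which rests on 59 reactions of our own computing; each is, as drawn, an electrocyclic ring opening of a cyclobutenone to a vinylketene, and has a path that joins its two ends; all of them have an aryl or hetaryl group as their varied group. At ωB97M-V/def2-TZVP//B3LYP-D3(BJ)/def2-SVP in the gas phase, all energies are electronic; a barrier counts from the minimum at the reactant end of the path. On the card the middle eight tenths of the barriers run from 24.1 kcal/mol to 37.2 kcal/mol, around a median of 29.2 kcal/mol. As an estimate for a member left out, the median of the others has a mean absolute error of 4.5 kcal/mol; for 20% of the members it lies within two kcal/mol. The card's estimate for this reaction, made without it, comes to 29.2 kcal/mol. Its calculated barrier is 29.1 kcal/mol. This barrier lies inside the span in which eight of ten of the card's barriers lie. The estimate is 0.1 kcal/mol too high; this miss is smaller than the card's mean error, 4.5 kcal/mol. At the saddle point, for C4-C5 the card's middle eight tenths run from 2.11 Å to 2.17 Å, the card's estimate is 2.13 Å, the calculated length 2.22 Å. Judged by how far the bond changes have come, the transition state is late.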